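`CC(=O)N(C)[c:3]1ccc[c:1]([O:7][CH2:10][CH:9]=[CH2:4])[cH:6]1`

The ether oxygen O7 sits on the ring carbon C1 and carries the allyl chain C10, C9 and C4. Next to C1 lies C6, a ring carbon bearing one hydrogen, and on the far side of C6 stands C3, which carries the nitrogen of a tertiary amide with one methyl and one acetyl group. The step as drawn is `CC(=O)N(C)[c:3]1ccc[c:1]([O:7][CH2:10][CH:9]=[CH2:4])[cH:6]1>>CC(=O)N(C)[C:3]1=CC=C[C:1](=[O:7])[C@@H:6]1[CH2:4][CH:9]=[CH2:10]`.

As drawn, from left to right, this step is a Claisen-type [3,3]-sigmatropic rearrangement of an allyl vinyl or allyl aryl ether, sulfide or amine.

Read from the drawing, C6-C4 forms and O7-C10 breaks, while C1-O7 rises to a double bond, C10-C9 gains double-bond character and C9-C4 drops to a single bond. At the saddle point the six atoms C6, C1, O7, C10, C9 and C4 form a ring in the chair shape.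

The forecaster reasoned that the barrier would be governed by the partial loss of the benzene ring's bonding. The forecaster argued that the amide nitrogen near C6 would impose a penalty on the forming bond. It thought that mild donation from that nitrogen would roughly balance the penalty. The forecaster expected the cost of losing the benzene ring to be roughly offset by the new carbonyl and the new carbon-carbon single bond. It judged that the penalty at C6 should push the product slightly above the reactant.

For what comes next, energies are given in electronic energy at ωB97M-V/def2-TZVP//B3LYP-D3(BJ)/def2-SVP in the gas phase and a barrier is counted from the reactant at its lowest located minimum, unless something else is named. The calculation places the saddle point at a barrier of 39.7 kcal/mol above the reactant at its lowest located minimum, in electronic energy at ωB97M-V/def2-TZVP//B3LYP-D3(BJ)/def2-SVP in the gas phase. The blind forecast of 33.0 kcal/mol for the barrier in electronic energy above the reactant at its lowest located minimum at ωB97M-V/def2-TZVP//B3LYP-D3(BJ)/def2-SVP in the gas phase was 6.7 kcal/mol too low.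

Adding the vibrational ground state, the climb comes to a barrier of 38.6 kcal/mol above the reactant at its lowest located minimum, in electronic energy with zero-point energy at ωB97M-V/def2-TZVP//B3LYP-D3(BJ)/def2-SVP in the gas phase. The enthalpy of activation is the heat content of the saddle point minus that of the reactant, with vibrational and thermal terms included and no entropy term. Its value here is a barrier of 38.2 kcal/mol above the reactant at its lowest located minimum, in enthalpy at ωB97M-V/def2-TZVP//B3LYP-D3(BJ)/def2-SVP in the gas phase. Free energy then brings a barrier of 40.2 kcal/mol above the reactant at its lowest located minimum, in free energy (harmonic, 1 atm) at ωB97M-V/def2-TZVP//B3LYP-D3(BJ)/def2-SVP in the gas phase. The treatment of the low modes enters with a barrier of 39.5 kcal/mol above the reactant at its lowest located minimum, in free energy (low modes after Grimme, 1 atm) at ωB97M-V/def2-TZVP//B3LYP-D3(BJ)/def2-SVP in the gas phase. For the molar standard state the calculation has a barrier of 40.2 kcal/mol above the reactant at its lowest located minimum, in free energy (harmonic, 1 M) at ωB97M-V/def2-TZVP//B3LYP-D3(BJ)/def2-SVP in the gas phase, and beside it a barrier of 39.5 kcal/mol above the reactant at its lowest located minimum, in free energy (low modes after Grimme, 1 M) at ωB97M-V/def2-TZVP//B3LYP-D3(BJ)/def2-SVP in the gas phase.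

The starting point of the count is a separate matter. A second zero gives a barrier of 37.7 kcal/mol above the minimum at the reactant end of the path, in electronic energy at ωB97M-V/def2-TZVP//B3LYP-D3(BJ)/def2-SVP in the gas phase.

The step ends at a reaction energy of 9.0 kcal/mol between the reactant and the product, each at its lowest located minimum, in electronic energy at ωB97M-V/def2-TZVP//B3LYP-D3(BJ)/def2-SVP in the gas phase. The blind forecast of 2.0 kcal/mol for the reaction energy in electronic energy between the reactant and the product, each at its lowest located minimum at ωB97M-V/def2-TZVP//B3LYP-D3(BJ)/def2-SVP in the gas phase was 7.0 kcal/mol too low. The path has a reaction energy of 8.1 kcal/mol between the minima at the two ends of the path, in electronic energy at ωB97M-V/def2-TZVP//B3LYP-D3(BJ)/def2-SVP in the gas phase. Its geometry level has a reaction energy of 8.3 kcal/mol between the minima at the two ends of the path, in electronic energy at B3LYP-D3(BJ)/def2-SVP in the gas phase.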